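At the reactant end of the path stands an open chain, and the discussion can begin from its drawing alone: `CO[C:4](=[O:8])[N-:9][N+:2]#[C:7]c1ccc([N+](=O)[O-])cc1>>CO[c:4]1[o:8][c:7](-c2ccc([N+](=O)[O-])cc2)[n:2][n:9]1`. As drawn, from left to right, this step is a ring closure of an N-acyl nitrile imine to a 1,3,4-oxadiazole. The ring closes through the carbonyl oxygen of the alkoxycarbonyl group on nitrogen, not through that group's alkoxy oxygen. In what comes, by bond order is meant the Wiberg bond order in the IAO basis.

The left-hand structure carries two formal charges on neighbouring nitrogens: N9 is negative and N2 is positive. N9 is bonded to the carbonyl carbon C4, which also holds the methoxy group and the double-bonded O8. N2 is joined by a triple bond to C7, and C7 bears a benzene ring with a nitro group on the opposite position. The labelled atoms thus run C7, N2, N9, C4, O8 in one row, so a bond between the two ends of that row closes a ring. The drawn product has a five-membered ring, attached to the benzene ring on one side and to the methoxy group on another. The bond that forms is C7-O8. In the drawn product C4-O8 drops to a single bond, N2-C7 drops to a double bond and N9-C4 rises to a double bond, and the formal charges on N2 and N9 are gone. The nitro group and the benzene ring carry no labels, and the drawing leaves them as they were. The drawing leaves three matters open: the height of the path, the place of the transition state, and the progress of C7-O8 there. For these the discussion turns to the calculation, where read every energy as electronic energy at B3LYP-D3(BJ)/def2-SVP in the gas phase unless the sentence names something else, and every barrier as measured from the minimum at the reactant end of the path.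

The bond to follow along the path is C7-O8, and the computed path supplies its length and order at chosen points. On the climb, the point at 25% of the stretch of the path in which the bonds change has an electronic energy at B3LYP-D3(BJ)/def2-SVP in the gas phase of 10.7 kcal/mol above the minimum at the reactant end of the path, with 2.31 Å for C7-O8 (bond order 0.16). Where does the transition state lie? The transition state is reached at 38% of the stretch of the path in which the bonds change. How high is the barrier there? The calculation finds a barrier above the minimum at the reactant end of the path, in electronic energy at B3LYP-D3(BJ)/def2-SVP in the gas phase that comes to 11.2 kcal/mol. Beside it stands a barrier above the minimum at the reactant end of the path, in electronic energy at ωB97M-V/def2-TZVP//B3LYP-D3(BJ)/def2-SVP in the gas phase that comes to 9.1 kcal/mol. How far has the forming bond come at the transition state? Early or late is judged here by the bond order: the forming bond has come 22% of its way at the transition state (early under 40%, late over 60%), which makes it early; the place on the way, in per cent of the stretch, is a second measure. Along the path the bonds change in one stage. Where along the stretch does C7-O8 reach the middle of its change? C7-O8 reaches half of its change at 63% of the stretch of the path in which the bonds change. What length and bond order does C7-O8 reach in the closing part of the stretch? The point at 95% of the stretch of the path in which the bonds change has an electronic energy at B3LYP-D3(BJ)/def2-SVP in the gas phase of 9.2 kcal/mol below the minimum at the reactant end of the path, with 1.49 Å for C7-O8 (bond order 0.93). At 95% of that stretch the path is not yet at its end: the energy there lies 10.0 kcal/mol above the minimum at the product end of the path. The step has a reaction energy of -19.2 kcal/mol between the minima at the two ends of the path, in electronic energy at B3LYP-D3(BJ)/def2-SVP in the gas phase. This step's reaction energy is better taken from ωB97M-V/def2-TZVP, which on the same geometries gives -28.2 kcal/mol.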